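`COC(=O)[C@:2]12[C@@H](c3ccoc3)C[C@H:1]([CH:5]=[CH:7]1)[O:8][C:3]2=O`

A methyl ester group sits on C2 and a furan ring on the saturated ring carbon next to C2 in the reaction `COC(=O)[C@:2]12[C@@H](c3ccoc3)C[C@H:1]([CH:5]=[CH:7]1)[O:8][C:3]2=O>>COC(=O)[C:2]1=[CH:7][CH:5]=[CH:1]C[C@@H]1c1ccoc1.O=[C:3]=[O:8]`. As drawn, from left to right, this step is a retro-Diels-Alder loss of carbon dioxide from the bicyclic adduct of a 2-pyrone and an alkene. C2 is a quaternary bridgehead: besides the ester group, it is bonded to C3, to C7 and to the furan-bearing carbon. C1, the other bridgehead, carries a hydrogen and is bonded to O8, to C5 and to a methylene carbon. Three bridges of two atoms each join C2 and C1: the alkene unit C7-C5, the lactone unit C3-O8, in which C3 bears a carbonyl oxygen, and the saturated pair made up of the furan-bearing carbon and the methylene carbon. Any two of these bridges form a six-membered ring with the bridgeheads. Two bonds break, C2-C3 and C1-O8, and these are the links of the lactone bridge to the bridgeheads. O8-C3 rises to a double bond, and C3 with its two oxygens makes up carbon dioxide. C7-C5 drops to a single bond, while C2-C7 and C5-C1 each rise to a double bond. The carbocycle of the product `COC(=O)[C:2]1=[CH:7][CH:5]=[CH:1]C[C@@H]1c1ccoc1` holds these two double bonds as a conjugated diene; C2 now bears the ester group, and C1 a hydrogen and the methylene carbon. Measured from the reactant at its lowest located minimum, the two barriers share one level, B3LYP-D3(BJ)/def2-SVP, which also gave geometries and harmonic frequencies; the gas counts as ideal, 1 atm, 298.15 K; in this class one molecule passes through the saddle point. Zero-point energy, thermal enthalpy and entropy all change on the way up; the first two changes, and minus the temperature times the third, make the electronic barrier a free energy of activation. This step's barrier: 29.7 kcal/mol in electronic energy, 27.2 kcal/mol in free energy; the correction is -2.5 kcal/mol. The entropy term alone comes to -0.4 kcal/mol: a single molecule keeps its translation and nearly all its rotation on the way to the saddle point. Among 244 steps of this class the correction runs from -3.5 kcal/mol to -2.6 kcal/mol in four cases of five, with -3.0 kcal/mol as its median; the step told here lies over that range. To estimate a further step of this class, take 3.0 kcal/mol off its electronic barrier and expect to be within 0.5 kcal/mol, as for at least four in five counted steps. For this step the median correction gives 26.7 kcal/mol, the computed barrier 27.2 kcal/mol: a gap of 0.5 kcal/mol, inside the margin; the margin is the longer of that range's two sides from the median, so a step beyond the end nearer the median can still lie inside it. B3LYP-D3(BJ)/def2-SVP puts this step's electronic barrier too low: on the same geometries ωB97M-V/def2-TZVP gives 36.8 kcal/mol.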